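Look at what sits on the reacting atoms in this reaction, as drawn: `FC(F)(F)c1cccc([C:10]([CH:6]=[C:1]=[O:9])=[O:2])c1.[CH2:7]=[O:8]>>FC(F)(F)c1cccc([C:10]2=[CH:6][C:1](=[O:9])[O:8][CH2:7][O:2]2)c1`. As drawn, from left to right, this step is a [4+2] cycloaddition of an alpha-oxoketene with a carbonyl compound to a 1,3-dioxin-4-one. What do you find on the ketene, `[O:9]=[C:1]=[CH:6][C:10](=[O:2])c1cccc(C(F)(F)F)c1`? C1 is the ketene carbon: it carries O9 and is joined to C6. C6 bears one hydrogen and links C1 to C10. C10 is a ketone carbon: it carries O2 and a benzene ring, and that ring has a trifluoromethyl group meta to C10. Trace the chain O2, C10, C6, C1 and you have a four-atom unit with O2 at one end and C1 at the other, and the drawn double bonds O2-C10 and C6-C1 lie along it.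

And the other molecule? It is formaldehyde, `[CH2:7]=[O:8]`: C7 carries two hydrogens and a double bond to O8, and neither atom has any further group on it. Which bonds are new? You can count two: O2-C7 forms, and C1-O8 forms. So each end of the chain meets one end of formaldehyde, O2 at C7 and C1 at O8. What becomes of the double bonds? O2-C10 drops to a single bond, C7-O8 drops to a single bond, and C6-C1 drops to a single bond, while C10-C6 rises to a double bond.

The product, `[O:9]=[C:1]1[CH:6]=[C:10](c2cccc(C(F)(F)F)c2)[O:2][CH2:7][O:8]1`, holds a new six-membered ring of O2, C10, C6, C1, O8 and C7. C7 is now a methylene between O2 and O8, C1 bears O9 as a carbonyl oxygen, and the benzene ring stays on C10.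

On geometries from B3LYP-D3(BJ)/def2-SVP throughout: electronic energies in the gas phase, with barriers from the complex of the two partners. At B3LYP/def2-SVP the saddle point lies 0.1 kcal/mol below the separated molecules and above the complex to which they first bind, 5.6 kcal/mol below them: the barriers here count from that complex. The depth of the complex is no sharp number here: in a double-zeta basis close partners borrow each other's basis functions, and that lowers both the complex and the transition state by a few kcal/mol against the separated molecules. The barrier of this step: 5.5 kcal/mol at B3LYP/def2-SVP; 4.6 kcal/mol at B3LYP-D3(BJ)/def2-SVP; the move, -0.9 kcal/mol. Among the 248 steps of its class computed alike the median move is -0.7 kcal/mol; between -1.7 kcal/mol and +1.4 kcal/mol lie eight of ten: this step lies inside that span. For a next step of this class computed alike: add the class's median to the barrier at B3LYP/def2-SVP and allow for 2.1 kcal/mol: in eight of ten or more of these steps the sum lay that near the barrier at B3LYP-D3(BJ)/def2-SVP. This step's own sum, 4.8 kcal/mol, misses its barrier at B3LYP-D3(BJ)/def2-SVP by 0.2 kcal/mol: within the allowance; taken as it is, the barrier at B3LYP/def2-SVP misses that at B3LYP-D3(BJ)/def2-SVP by 0.9 kcal/mol; this step is one of the 248 steps counted.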